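`C[C@@H]1[C@@H]([N+](=O)[O-])[C@:5]2(C)[N:7]=[CH:2][C@H:1]1[N:4]=[N:8]2`

C5-N8 and N4-C1 are the two bonds that have to be broken in `C[C@@H]1[C@@H]([N+](=O)[O-])[C@:5]2(C)[N:7]=[CH:2][C@H:1]1[N:4]=[N:8]2>>C[C@@H]1[C@@H]([N+](=O)[O-])[C:5](C)=[N:7][CH:2]=[CH:1]1.[N:4]#[N:8]`. As drawn, from left to right, this step is a retro-Diels-Alder loss of dinitrogen from the bicyclic adduct of an azine and an alkene. No bond has to be made between atoms that lie apart in the reactant: each bond of a new order joins atoms already bonded there. The reactant `C[C@H]1[C@H:1]2[CH:2]=[N:7][C@:5](C)([N:8]=[N:4]2)[C@@H]1[N+](=O)[O-]` is a bicycle with C5 and C1 as bridgeheads, linked by three bridges of two atoms each. One bridge is the nitrogen-nitrogen double bond N8-N4, with N8 on C5 and N4 on C1. The second is the carbon-nitrogen double bond C2-N7, with N7 on C5 and C2 on C1. The third is a pair of saturated carbons: the one bonded to C5 bears the nitro group, and the one bonded to C1 bears a methyl group. C5 carries a second methyl group, and C1 carries one hydrogen. The products are dinitrogen `[N:4]#[N:8]`, where N8-N4 rises to a triple bond, and the six-membered ring `C[C:5]1=[N:7][CH:2]=[CH:1][C@H](C)[C@H]1[N+](=O)[O-]`, where C5-N7 rises to a double bond, C1-C2 rises to a double bond and C2-N7 drops to a single bond. Electronic energies in the gas phase, barriers from the reactant at its lowest located minimum; both levels on geometries from B3LYP-D3(BJ)/def2-SVP. From B3LYP-D3(BJ)/def2-SVP to B3LYP-D3(BJ)/def2-TZVP this step's barrier goes from 6.4 kcal/mol to 5.2 kcal/mol: by -1.2 kcal/mol. The 376 steps of its class computed alike show -1.3 kcal/mol in the median for that change, eight of ten between -1.5 kcal/mol and -1.1 kcal/mol: this step lies inside that span. The barrier at B3LYP-D3(BJ)/def2-TZVP of a next step computed alike is estimated by its barrier at B3LYP-D3(BJ)/def2-SVP with the class's median added, give or take 0.2 kcal/mol: the sum lay that near in eight of ten or more of the steps counted. With nothing added this step's barriers at B3LYP-D3(BJ)/def2-SVP and at B3LYP-D3(BJ)/def2-TZVP lie 1.2 kcal/mol apart; adding the median gives 5.1 kcal/mol and leaves 0.1 kcal/mol: within the allowance. The 376 steps counted include this step.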